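`O=c1o[cH:4][cH:3][cH:6][cH:5]1.CC(=O)N[C:2](C)=[CH2:9]`

C5-C2 and C4-C9 are the two bonds that have to be made, and they can be read from the reaction as drawn, `O=c1o[cH:4][cH:3][cH:6][cH:5]1.CC(=O)N[C:2](C)=[CH2:9]>>CC(=O)N[C@@:2]1(C)[C@@H:5]2C(=O)O[C@@H:4]([CH:3]=[CH:6]2)[CH2:9]1`. The step drawn here, read from left to right, is a Diels-Alder reaction of a 2-pyrone with an alkene.

The pyrone `O=c1o[cH:4][cH:3][cH:6][cH:5]1` is a six-membered ring of five carbons and one oxygen. Its carbonyl carbon carries no label and is bonded to the ring oxygen and to C5. From the ring oxygen the ring runs through C4, C3 and C6 to C5, and each of these four labelled carbons carries one hydrogen. The two carbons that take up new bonds are the ends of that run of four: C4 stands next to the ring oxygen, and C5 stands next to the carbonyl carbon.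

The alkene `CC(=O)N[C:2](C)=[CH2:9]` has its double bond between C2 and C9. C9 is a methylene end with two hydrogens and no other group. C2 carries a methyl group and the nitrogen of an acetylamino group, so both of these sit directly on a reacting atom.

The drawing joins C2 to C5 and C9 to C4. C5-C2 forms between the carbon next to the carbonyl carbon and the carbon that bears the nitrogen. C4-C9 forms between the carbon next to the ring oxygen and the methylene end. Within the pyrone, C3-C4 drops to a single bond, C5-C6 drops to a single bond, and C6-C3 rises to a double bond. In the alkene, C2-C9 drops to a single bond. Every connection of the two reactants stands again in the product, and no pair of atoms loses its bond outright.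

The product `CC(=O)N[C@@:2]1(C)[C@@H:5]2C(=O)O[C@@H:4]([CH:3]=[CH:6]2)[CH2:9]1` holds a new six-membered carbocycle of C2, C5, C6, C3, C4 and C9. C4 and C5 are now linked by three bridges: the carbonyl carbon and the ring oxygen of the lactone, the pair C3 and C6 with the double bond between them, and the pair C2 and C9. C4 and C5 each keep one hydrogen. C2 now bears the nitrogen, the methyl group, C5 and C9. The drawing gives a defined configuration at C2, C4 and C5.

How far a bond has come means the share that it has made of its change in Wiberg bond order between the path's two ends; energies are electronic, at B3LYP-D3(BJ)/def2-SVP, in the gas phase, counted from the complex of the two partners. This step's barrier is 26.2 kcal/mol and its reaction energy -8.0 kcal/mol. At the saddle point C5-C2 measures 2.88 Å (bond order 0.16) and C4-C9 measures 1.86 Å (bond order 0.58). The 181 steps of its class, computed alike, have a median of 40% for how far the two forming bonds have come at the saddle point, and eight of ten lie between 37% and 43%; here it is 38% on the mean: this step lies at the lower edge of that span, within a point of its end. Halved at the median of their reaction energies, -14.4 kcal/mol, these steps show a median of 40% at the saddle points of the more downhill half and of 41% in the other half: within a point of each other: in this class the two halves do not part; this step is of the less downhill half. Beside two other classes computed alike, from the most downhill on, each with its median reaction energy and the median of how far the bonds have come at its saddle points: 54 steps of the kind a [2+2] cycloaddition of a ketene with an alkyne to a cyclobutenone: -40.7 kcal/mol, 36%; this step's own class, 181 steps: -14.4 kcal/mol, 40%; 38 steps of the kind a [2,3] rearrangement of an allyl sulfinate to an allyl sulfone: +3.2 kcal/mol, 46%. A next step of this step's class has 3 points to allow for around the class's median: eight of ten or more of its steps keep within that. With the geometries unchanged, a better level, ωB97M-V/def2-TZVP, gives this step a barrier of 30.6 kcal/mol and a reaction energy of -16.0 kcal/mol. At ωB97M-V/def2-TZVP the median reaction energy for this step's class would be about -21 kcal/mol in place of -14.4 kcal/mol. At ωB97M-V/def2-TZVP the median reaction energy for the [2,3] rearrangement of an allyl sulfinate to an allyl sulfone would be about -11 kcal/mol in place of +3.2 kcal/mol, so over half of the steps counted for it are downhill, not uphill.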